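`C[Si](C)(C)[N:5]=[N+:6]=[N-:9].Brc1ccc([C:3]#[CH:2])cc1`

What changes in this ring closure when the group on N5 is trimethylsilyl in one reaction and cyanomethyl in the other?

Let us start with the bonds that have to be made, N5-C3 and N9-C2, and look at them in the trimethylsilyl reaction as drawn: `C[Si](C)(C)[N:5]=[N+:6]=[N-:9].Brc1ccc([C:3]#[CH:2])cc1>>C[Si](C)(C)[n:5]1[n:6][n:9][cH:2][c:3]1-c1ccc(Br)cc1`. The cyanomethyl reaction is drawn the same way, with its own group: `N#CC[N:5]=[N+:6]=[N-:9].Brc1ccc([C:3]#[CH:2])cc1>>N#CC[n:5]1[n:6][n:9][cH:2][c:3]1-c1ccc(Br)cc1`. Both new bonds join the two molecules at their ends: N5 and N9 are the terminal atoms of the nitrogen chain, and C3 and C2 are the two carbons of the triple bond. As drawn, no atom leaves and nothing breaks; the old links N5-N6, N6-N9 and C3-C2 all stay inside the new ring. That ring holds five atoms: N5, N6, N9, C2 and C3. C3 carries the bromine-bearing benzene ring, and C2 keeps its hydrogen.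

Now look at where the two reactions differ. N5 carries silicon in the trimethylsilyl member and a methylene end in the cyanomethyl member. The changed group sits directly on an atom that gains a bond, and everything else in the two reactions is identical.

That leaves some open questions. How high is the barrier in each member? What happens at N5-C3 and at N9-C2 in each transition state? Where does each reaction end?

Take the barrier. For energies we use one convention: unless something else is named, barriers are counted from the separated molecules and given in electronic energy, in the gas phase, at ωB97M-V/def2-TZVP//B3LYP-D3(BJ)/def2-SVP. In the calculation, going from the cyanomethyl member to the trimethylsilyl member raises the barrier in electronic energy above the separated molecules at ωB97M-V/def2-TZVP//B3LYP-D3(BJ)/def2-SVP in the gas phase by 3.0 kcal/mol, from 17.7 kcal/mol to 20.7 kcal/mol.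

Now go to the transition state of each member. To compare the two we need one scheme: bond orders are Wiberg bond orders in the IAO basis and charges are IAO charges, at B3LYP-D3(BJ)/def2-SVP. The transition state is early in both members.

Take N5-C3, the new bond at the atom carrying the group, and then N9-C2 at the other end of the chain, and ask how much of its change in bond order each has made. Ask as well what charge the two carbons, C3 and C2, hold. The two members are about the same in the share of its change in bond order that N5-C3 has made, the share of its change in bond order that N9-C2 has made, the charge on C3 and the charge on C2, all at the transition state.

Turn to the nitrogens. What charge does N5 hold, with the group on it? The charge on N5 at the transition state of the cyanomethyl member, -0.22 e, is more positive than that at the transition state of the trimethylsilyl member, -0.44 e. N9 sits two bonds away from N5 and takes the other new bond, N9-C2. What does it hold? The charge on N9 at the transition state of the trimethylsilyl member, -0.19 e, is more negative than that at the transition state of the cyanomethyl member, -0.12 e.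

Both paths finish at the closed ring, with the group still on N5. What energy does that closure show? The reaction energy in electronic energy between the separate, relaxed molecules of the two sides at ωB97M-V/def2-TZVP//B3LYP-D3(BJ)/def2-SVP in the gas phase for the trimethylsilyl member, -66.0 kcal/mol, is higher than that for the cyanomethyl member, -73.1 kcal/mol.

You can also look at the two barriers with the method that produced the geometries: the barrier in electronic energy above the separated molecules at B3LYP-D3(BJ)/def2-SVP in the gas phase for the trimethylsilyl member, 14.7 kcal/mol, is higher than that for the cyanomethyl member, 11.6 kcal/mol.

And how does the charge on N9 at the transition state go with the barrier in this pair?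

In this pair the lower barrier in electronic energy above the separated molecules at ωB97M-V/def2-TZVP//B3LYP-D3(BJ)/def2-SVP in the gas phase goes with the less negative charge on N9 at the transition state.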